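`c1coc(/[N:8]=[CH:6]/[CH:5]=[CH:3]\[CH3:9])c1`

H9-N8 to make and H9-C9 to break: those are the two bonds you have to find in `c1coc(/[N:8]=[CH:6]/[CH:5]=[CH:3]\[CH3:9])c1>>c1coc([NH:8]/[CH:6]=[CH:5]\[CH:3]=[CH2:9])c1`. As drawn, from left to right, this step is a [1,5] sigmatropic shift of hydrogen from a methyl group, cis to the imine carbon and facing the lone pair of nitrogen, to the nitrogen of a 1-azadiene, giving a dienamine. What is the reactant, then? It is a chain of four carbons, C9, C3, C5 and C6, ending at N8. C9 is the methyl carbon, and H9 is one of its three hydrogens. C3 and C5 share a carbon-carbon double bond, C6 and N8 share the imine double bond, and C3, C5 and C6 each bear one hydrogen. N8 bears no hydrogen in the reactant: its substituent is a furan ring, five-membered with one oxygen, joined through the ring carbon next to that oxygen. How many atoms lie along the path of H9? Count from C9 through C3, C5 and C6 to N8 and you have five. What must the remaining bonds do? Read the two sides against each other. C6-N8 drops to a single bond, C5-C6 rises to a double bond, C3-C5 drops to a single bond, and C9-C3 rises to a double bond. And what is new at the ends of the chain? N8 now bears the former H9 beside the furan ring and C6, and C9 is a methylene end with two hydrogens. Measured from the reactant at its lowest located minimum, the two barriers share one level, B3LYP-D3(BJ)/def2-SVP, which also gave geometries and harmonic frequencies; the gas counts as ideal, 1 atm, 298.15 K; in this class one molecule passes through the saddle point. The Gibbs free energy of activation is the electronic barrier plus the changes in zero-point energy and thermal enthalpy, plus the entropy term, which is minus the temperature times the change in entropy. A correction of -1.9 kcal/mol leads from this step's barrier of 29.7 kcal/mol in electronic energy to 27.8 kcal/mol in free energy. With 193 of the class's steps counted the median correction is -1.8 kcal/mol; four in five range from -2.2 kcal/mol to -1.2 kcal/mol; the step told here lies inside that range. Take 1.8 kcal/mol off a further step's electronic barrier to estimate its barrier in free energy; of the class's counted steps at least four in five lay within the margin, 0.6 kcal/mol. 29.7 kcal/mol less 1.8 kcal/mol leaves 27.9 kcal/mol; computed: 27.8 kcal/mol; the gap, 0.1 kcal/mol, lies inside the margin.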